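The step as drawn: `c1[c:9]([Cl:5])cc2c(c1Br)nnn2CC1CC1.c1(F)cc[c:4](cc1)[O-:1]>>[Cl-:5].c12c(c[c:9](cc1Br)[O:1][c:4]1ccc(F)cc1)n(CC1CC1)nn2`. C9 carries the chlorine Cl5, and each ring neighbour of C9 is a carbon with a hydrogen. Beyond one neighbour stands the carbon with the bromine, and beyond the other a carbon of the ring fusion. The fused triazole ring carries a cyclopropylmethyl group on one nitrogen. In the 4-fluorophenoxide the negative charge sits on O1, which is bonded to ring carbon C4, and the fluorine stands opposite C4 on that ring. As drawn, C9-O1 forms and Cl5-C9 breaks.

What happens here is an attack by an anion at an aromatic carbon that bears a halogen.

The forecaster reasoned that C9 stood para to a fusion carbon bearing a triazole nitrogen. The forecaster reasoned that negative charge at that fusion carbon could spread onto the triazole nitrogens. The forecaster judged this real activation, though weaker than a nitro group would give. The forecaster thought the 4-fluorophenoxide a moderate nucleophile. The forecaster assumed that contacts holding the two partners together would be partly given up at the transition state. A barrier well under that of an unactivated chlorobenzene, but far over that of a nitro-activated ring, was what the forecaster expected. The forecaster pictured a transition state fairly advanced in oxygen attack, with the carbon-oxygen bond clearly longer than a formed aryl ether bond. The carbon-chlorine bond should be moderately stretched there, with chloride departure accompanying the attack.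

Now the transition state itself. The optimised structure has 1.68 Å for C9-O1 and 1.82 Å for Cl5-C9 at the saddle. Beside those numbers stand a Cl5-C9 distance of 1.74 Å at the reactant end and a C9-O1 distance of 1.38 Å at the end of the path.

The blind forecast of 1.87 Å for C9-O1 at the transition state turned out 0.19 Å too long. For the breaking bond, the forecast of 2.12 Å for Cl5-C9 lay 0.30 Å too long.

GFN2-xTB provided charges and Wiberg bond orders. The saddle point carries a bond order of 0.59 for C9-O1 at the transition state and a bond order of 0.87 for Cl5-C9, next to a bond order of 1.16 for C4-O1.

Which partner gives electrons? The 4-fluorophenoxide has given up charge at the transition state, and the substrate has taken up charge at the saddle point.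

How high is the step? Numbers mean gas-phase free energy (298 K and 1 atm, Grimme's treatment of low modes), counted from the complex of the two partners, unless noted. Behind both geometries and energies stands a neural network potential named OrbMol v2. The calculation puts the step at a barrier of 16.3 kcal/mol. One initial conformer underlies the barrier.

The blind guess of 22.0 kcal/mol for the barrier ended up 5.7 kcal/mol too high.

The energy balance of the step is a reaction energy that comes to -27.2 kcal/mol between the two end minima, with the products together as one complex. The potential was built to copy ωB97M-V with def2-TZVPD. A fit to DFT on similar steps lowered the energy of the saddle point by three tenths of a kcal/mol.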